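`CC(C)/[CH:2]=[CH:6]/COC/[CH:4]=[CH:8]/[CH:5]=[CH2:9]`

The bonds to look at are C9-C2, C4-C6, C5-C8, C9-C5, C8-C4 and C2-C6, all of them in this one reaction: `CC(C)/[CH:2]=[CH:6]/COC/[CH:4]=[CH:8]/[CH:5]=[CH2:9]>>CC(C)[C@@H:2]1[CH2:9][CH:5]=[CH:8][C@H:4]2COC[C@H:6]21`. As drawn, from left to right, this step is an intramolecular Diels-Alder reaction. The starting material is one open chain with three carbon-carbon double bonds and one ether oxygen in its middle. On one side of that oxygen stands the diene: the double bonds C8-C4 and C9-C5 are joined through the single bond C5-C8, and C9 is a bare methylene end. C4 carries a methylene group attached to the oxygen. On the other side stands the double bond C2-C6, the partner of the diene. C6 carries the second methylene group attached to the oxygen, and C2 carries an isopropyl group. Both of the internal double bonds are drawn trans. Two bonds form: C9-C2 joins the methylene end of the diene to the carbon with the isopropyl group, and C4-C6 joins the two carbons that carry the link through oxygen. No bond breaks outright. C9-C5, C8-C4 and C2-C6 each drop to a single bond, and C5-C8 rises to a double bond. The product has two new rings that share C4-C6: a six-membered carbon ring of C2, C9, C5, C8, C4 and C6, and a five-membered ring that holds the oxygen. C9 is now a ring methylene, and C5 and C8 are the alkene carbons of the ring, each with one hydrogen. C2, C4 and C6 each keep one hydrogen and are stereocentres as drawn: C2 holds the isopropyl group, and C4 and C6 hold the methylene groups of the five-membered ring. Electronic energies in the gas phase, barriers from the reactant at its lowest located minimum; both levels on geometries from B3LYP-D3(BJ)/def2-SVP. 24.1 kcal/mol at B3LYP-D3(BJ)/def2-SVP, 28.7 kcal/mol at ωB97M-V/def2-TZVP: this step's barrier moves by +4.6 kcal/mol between the two. That move has a median of +5.0 kcal/mol in its class (329 steps computed alike) and runs from +4.1 kcal/mol to +6.1 kcal/mol in eight of ten: this step lies inside that span. For a next step of this class computed alike: add the class's median to the barrier at B3LYP-D3(BJ)/def2-SVP and allow for 1.1 kcal/mol: so near the sum came to the barrier at ωB97M-V/def2-TZVP in eight of ten or more of these steps. For this step the sum is 29.1 kcal/mol and the barrier at ωB97M-V/def2-TZVP 28.7 kcal/mol: 0.4 kcal/mol apart, within the allowance.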